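In the step `CO[Si:6]C.CC(C)(C)[SiH3:5]>>CO[Si@H:6](C)[SiH2:5]C(C)(C)C`, Si6 carries a methoxy group and a methyl group and, as drawn, no hydrogen. Si5 carries a tert-butyl group, two hydrogens that stay in place, and H5. Comparing the two sides of the arrow, Si6-Si5 forms, Si6-H5 forms and Si5-H5 breaks, so H5 passes from Si5 to Si6. The product is `CO[Si@H:6](C)[SiH2:5]C(C)(C)C`, in which Si6 bears the methoxy group, the methyl group, the former H5 and Si5.

As drawn, from left to right, this step is an insertion of a silylene into the Si-H bond of a hydrosilane.

One saddle point connects these structures, yet how many numbers can be quoted as its barrier? Does the quoted value stay put when the zero of the count moves? Does it stay put when the method changes on fixed geometries?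

For a common footing, unless something else is named, an energy here is an electronic energy at ωB97M-V/def2-TZVP on geometries from B3LYP-D3(BJ)/def2-SVP in the gas phase and a barrier is counted from the separated molecules. The calculation gives the step a barrier of 6.3 kcal/mol above the separated molecules, in electronic energy at ωB97M-V/def2-TZVP//B3LYP-D3(BJ)/def2-SVP in the gas phase. The two partners also form a complex at the reactant end of the path, and that minimum is a starting point of its own. Counted from there, the same saddle point carries a barrier of 9.0 kcal/mol above the complex of the two partners, in electronic energy at ωB97M-V/def2-TZVP//B3LYP-D3(BJ)/def2-SVP in the gas phase.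

How far apart do the two zeros lie on the level of the geometries? Counted from the complex of the two partners the barrier in electronic energy at B3LYP-D3(BJ)/def2-SVP in the gas phase is 5.5 kcal/mol higher than counted from the separated molecules. The depth of the complex is no sharp number here: in a double-zeta basis close partners borrow each other's basis functions, and that lowers both the complex and the transition state by a few kcal/mol against the separated molecules.

Now the zero stays at the separated molecules while the method changes. Keeping the structures of the saddle point and of the minima on both sides as B3LYP-D3(BJ)/def2-SVP gave them, the barrier in electronic energy above the separated molecules in the gas phase is 5.8 kcal/mol at B3LYP-D3(BJ)/def2-SVP, 5.7 kcal/mol at B3LYP-D3(BJ)/def2-TZVP, 5.9 kcal/mol at M06-2X/def2-TZVP, 5.4 kcal/mol at ωB97X-D/def2-TZVP and 6.3 kcal/mol at ωB97M-V/def2-TZVP. One comparison stays within the same functional: set against B3LYP-D3(BJ)/def2-SVP, B3LYP-D3(BJ)/def2-TZVP//B3LYP-D3(BJ)/def2-SVP moves the barrier, counted from the separated molecules, by 0.1 kcal/mol: the two values count as about the same; both barriers are in electronic energy in the gas phase. Turning to another functional, set against B3LYP-D3(BJ)/def2-SVP, M06-2X/def2-TZVP//B3LYP-D3(BJ)/def2-SVP moves the barrier, counted from the separated molecules, by 0.1 kcal/mol: the two values count as about the same; both barriers are in electronic energy in the gas phase. With a third functional, set against B3LYP-D3(BJ)/def2-SVP, ωB97X-D/def2-TZVP//B3LYP-D3(BJ)/def2-SVP moves the barrier, counted from the separated molecules, by 0.4 kcal/mol: the two values count as about the same; both barriers are in electronic energy in the gas phase.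

Where does the path lead once H5 has reached Si6? The geometry calculation finds a reaction energy of -36.3 kcal/mol between the minima at the two ends of the path, in electronic energy at B3LYP-D3(BJ)/def2-SVP in the gas phase. The step has a reaction energy of -36.4 kcal/mol between the minima at the two ends of the path, in electronic energy at ωB97M-V/def2-TZVP//B3LYP-D3(BJ)/def2-SVP in the gas phase.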